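`C[C:1]1=[C:9](C(F)F)[CH2:7]S[CH2:8]1`

Let us read the groups off the board, starting with the sulfur that sits next to both C7 and C8. Each of those two ring carbons is a methylene, with H7 on C7 and H8 on C8. Next along the ring, C9 carries the difluoromethyl group and C1 carries the methyl group; C7 is joined to C9, and C8 is joined to C1. C9 and C1 share the one double bond of the ring. The ring is five-membered. Here is the step as drawn: `C[C:1]1=[C:9](C(F)F)[CH2:7]S[CH2:8]1>>C[c:1]1[c:9](C(F)F)[cH:7]s[cH:8]1.[H][H]`.

The step drawn here, read from left to right, is a loss of dihydrogen from a five-membered ring (a 1,4-elimination across the ring).

We can now name the bonds on the drawing. H7-C7 breaks, C8-H8 breaks, and H7-H8 forms, so the two hydrogens leave as one molecule. In the drawn product C7-C9 and C1-C8 gain double-bond character, and C9-C1 drops to a single bond.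

What would one expect from these structures alone? The forecaster reasoned that the two carbon-hydrogen bonds were nearly equivalent and would lengthen in step. It expected a single smooth stage with one transition state. The forecaster judged that this transition state should lie around the midpoint of the path. The barrier was expected to stem from two strong carbon-hydrogen bonds breaking together. The forecaster reasoned that the gain from the newly aromatic ring would appear only near the product.

Now we walk along the path with numbers in hand. Bond orders are Wiberg bond orders in the IAO basis. What follows is electronic energy at B3LYP-D3(BJ)/def2-SVP in the gas phase, with each barrier counted from the minimum at the reactant end of the path, wherever nothing else is named.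

Take H7 and H8, along with the two carbons that hold them, C7 and C8. At 7% of the stretch of the path in which the bonds change, the electronic energy at B3LYP-D3(BJ)/def2-SVP in the gas phase is 36.2 kcal/mol above the minimum at the reactant end of the path, with H7-H8 at 1.51 Å (bond order 0.06), H7-C7 at 1.23 Å (0.85), C8-H8 at 1.24 Å (0.84).

Where does the transition state lie? The transition state is reached at 37% of the stretch of the path in which the bonds change. The blind forecast that the transition state would be central holds: at the transition state the three forming and breaking bonds stand, on average, at 49% of their change in bond order; under 40% counts as early and over 60% as late, so it is central; the per cent of the stretch measures something else, the place on the way.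

How high is the climb? The calculation arrives at a barrier that comes to 64.3 kcal/mol above the minimum at the reactant end of the path, in electronic energy at ωB97M-V/def2-TZVP//B3LYP-D3(BJ)/def2-SVP in the gas phase. Beside it stands a barrier that comes to 61.1 kcal/mol above the minimum at the reactant end of the path, in electronic energy at B3LYP-D3(BJ)/def2-SVP in the gas phase. The blind forecast of 46.0 kcal/mol for the barrier in electronic energy above the minimum at the reactant end of the path at B3LYP-D3(BJ)/def2-SVP in the gas phase proved 15.1 kcal/mol too low.

Do C8-H8 and H7-C7 move in turn or as a pair? Along the path C8-H8 and H7-C7 change together. As to the sequence, the blind forecast that the two bonds would change together along the path is left without a verdict here.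

How many stages does this path have? The forecast that the path would run in one stage holds: the path has a single stage.

Now we return to the three bonds H7-H8, H7-C7 and C8-H8. At 48% of the stretch of the path in which the bonds change, the electronic energy at B3LYP-D3(BJ)/def2-SVP in the gas phase is 58.6 kcal/mol above the minimum at the reactant end of the path, with H7-H8 at 0.91 Å (bond order 0.64), H7-C7 at 1.66 Å (0.28), C8-H8 at 1.67 Å (0.28).

From the point at 48% of that stretch the energy has 44.4 kcal/mol yet to fall to the minimum at the product end of the path. We end with a reaction energy that comes to 14.2 kcal/mol between the minima at the two ends of the path, in electronic energy at B3LYP-D3(BJ)/def2-SVP in the gas phase.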